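In `[H]/[N:1]=[CH:7]/[CH:4]([C:6]#N)[OH:2]>>N#[C:6][CH:7]([NH2:1])[CH:4]=[O:2]`, the bonds to be made are C7-C6 and N1-H2, and the bonds to be broken are C4-C6 and O2-H2. The class of this step gathers steps that start from one molecule, drawn from a public data set and recomputed at one level, in each of which, as here, a carbon-carbon bond forms, a hydrogen-nitrogen bond forms, a carbon-carbon bond breaks, a hydrogen-oxygen bond breaks, a carbon-oxygen single bond becomes a double bond and a carbon-nitrogen double bond becomes a single bond. In the steps of one class the same bonds change and the same ones share an atom; the members have at most 10 non-hydrogen atoms. The reactant `[H]/[N:1]=[CH:7]/[CH:4]([OH:2])[C:6]#N` joins two carbons, C4 and C7, by a single bond. C7 is an imine carbon: it bears one hydrogen and is doubly bonded to N1, which bears one hydrogen of its own. C4 bears one hydrogen, the hydroxyl oxygen O2 with its hydrogen H2, and the cyano group, attached through C6. The cyano group passes from C4 to the neighbouring C7, and H2 passes from O2 to N1. C4-O2 rises to a double bond and C7-N1 drops to a single bond. At the saddle point the reacting atoms C4, O2, H2, N1, C7 and C6 form a ring of six atoms. The product `N#[C:6][CH:7]([NH2:1])[CH:4]=[O:2]` has C7 bearing the cyano group, one hydrogen and N1 as an amino group, now with the former H2 as its second hydrogen, and C4 as an aldehyde carbon with O2 as its carbonyl oxygen and one hydrogen. Measured from the minimum at the reactant end of the path, the two barriers share one level, B3LYP-D3(BJ)/def2-SVP in the gas phase, which also gave geometries and harmonic frequencies; in this class one molecule passes through the saddle point. At absolute zero the vibrations still hold energy, the zero-point energy; its change up to the saddle point corrects the electronic barrier. -1.6 kcal/mol: that is the correction of this step, whose barrier is 35.7 kcal/mol in electronic energy and 34.1 kcal/mol with zero-point energy. The class is counted over 30 steps: their median correction is -3.0 kcal/mol, and four in five of them fall between -4.1 kcal/mol and -2.1 kcal/mol; the step told here lies over that range. A margin of 1.1 kcal/mol around the electronic barrier less 3.0 kcal/mol took in at least four in five of these steps: keep it for a further step. Here: 35.7 kcal/mol less 3.0 kcal/mol leaves 32.7 kcal/mol, against 34.1 kcal/mol computed: 1.4 kcal/mol apart, outside the margin.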